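I start with the groups in `CC[CH:4]=[N+:3]=[N-:2].COC[C:8]#[C:9]C>>CC[C@H:4]1[N:3]=[N:2][C:8](COC)=[C:9]1C`. C4 carries an ethyl group and one hydrogen. N3 sits between C4 and N2, and N2 is the terminal nitrogen. C8 carries a methoxymethyl group, with its oxygen one carbon away from C8. C9 carries a methyl group. Partner A is `CC[CH:4]=[N+:3]=[N-:2]`, which bears N2, N3 and C4, and partner B is `C[C:9]#[C:8]COC`, which bears C8 and C9. As drawn, from left to right, this step is a 1,3-dipolar cycloaddition of a diazo compound to an alkyne.

Now the bonds. Two bonds have to form: C4-C9 and N2-C8. Nothing drawn breaks. C4-N3 drops to a single bond. C9-C8 drops to a double bond. The product is a ring of five atoms: C4, N3, N2, C8 and C9. I commit to that list before I go on.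

What would a forecaster make of these structures? The forecaster reasoned that C4 would be the nucleophilic end of the dipole. It reasoned that the ethyl group would add a little to that. The forecaster judged the alkyne unactivated and expected it to do little to lower the barrier. It thought C4-C9 would be the bond further along at the transition state. It expected N2-C8 to close later as the ring pinched shut. It guessed a distance for each bond and expected N2-C8 to stay the longer one.

Now I go to the saddle point. It has a single imaginary frequency of 414i cm-1. The optimised structure has C4-C9 at 2.26 Å and N2-C8 at 2.34 Å at the transition state. The forecast of 2.25 Å for C4-C9 was 0.01 Å too short, which counts as a hit. The forecast of 2.55 Å for N2-C8 was 0.21 Å too long. The finished ring has C4-C9 at 1.50 Å at the product end of the path and N2-C8 at 1.43 Å.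

I need a measure for the bonds now. Bond orders are Wiberg bond orders in the IAO basis and charges are IAO charges, at B3LYP-D3(BJ)/def2-SVP. The calculation finds C4-C9 with a bond order of 0.29 at the transition state and N2-C8 with a bond order of 0.23. The drawn multiple bonds stand at C4-N3 with a bond order of 1.30 and C9-C8 with a bond order of 2.50. C4-C9 has made 29% of its change in bond order, and N2-C8 has made 21% of its change in bond order. The blind forecast that C4-C9 would be further along than N2-C8 at the transition state has the numbers leaning in its favour: they put C4-C9 ahead, though not by enough on every measure for a firm call. The two forming bonds have made 25% of their change in bond order on average at the transition state, and this is an early transition state. Along the path the bonds change in one stage.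

Which partner gives electrons? Partner A has given up 0.10 e of charge at the transition state, and partner B has taken up 0.10 e of charge at the transition state.

Now the energy. Here the level is ωB97M-V/def2-TZVP//B3LYP-D3(BJ)/def2-SVP in the gas phase, energies are told in electronic energy and a barrier is measured from the separated molecules, save where something else is named. What does the bending cost? I pay 15.7 kcal/mol of electronic energy to distort partner A into its transition-state shape at B3LYP-D3(BJ)/def2-SVP in the gas phase. I also pay 10.4 kcal/mol of electronic energy to distort partner B into its transition-state shape at B3LYP-D3(BJ)/def2-SVP in the gas phase. Then comes an electronic interaction energy of -14.3 kcal/mol between the two distorted partners at the transition state at B3LYP-D3(BJ)/def2-SVP in the gas phase.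

How high is the climb? The calculation gives a 14.9 kcal/mol barrier above the separated molecules, in electronic energy at ωB97M-V/def2-TZVP//B3LYP-D3(BJ)/def2-SVP in the gas phase. The blind forecast of 21.0 kcal/mol for the barrier in electronic energy above the separated molecules at ωB97M-V/def2-TZVP//B3LYP-D3(BJ)/def2-SVP in the gas phase was 6.1 kcal/mol too high. Where does the step end? I land at a -59.3 kcal/mol reaction energy between the separate, relaxed molecules of the two sides, in electronic energy at ωB97M-V/def2-TZVP//B3LYP-D3(BJ)/def2-SVP in the gas phase.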